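Two bonds have to be made in `C[C:9](C)=[N+:2]=[N-:4].C/[CH:1]=[CH:7]\C=O>>C[C:9]1(C)[N:2]=[N:4][C@@H:7](C=O)[C@H:1]1C`: C9-C1 and N4-C7. C9 is the carbon of the diazo group and bears two methyl groups; N4 is the terminal nitrogen of that group, and N2 stands between them. C1 and C7 are the alkene carbons: C1 carries a methyl group, C7 the carbonyl group, and the two groups are drawn on the same side of C1-C7. C9-N2 drops to a single bond, and C1-C7 drops to a single bond. On the left N2 bears a positive and N4 a negative formal charge; on the right both are neutral. Read around the drawn product, C9, N2, N4, C7 and C1 make a ring of five atoms.

The step drawn here, read from left to right, is a 1,3-dipolar cycloaddition of a diazo compound to an alkene.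

The drawing tells me which atoms end up bonded. It tells me nothing about the order of events or the cost, and I take neither on trust. Any figure needs its terms stated. Unless something else is named, barriers are counted from the complex of the two partners and given in electronic energy, in the gas phase, at B3LYP-D3(BJ)/def2-SVP. Bond orders are Wiberg bond orders in the IAO basis.

Look at C9 and C1, then at N4 and C7: how far apart are they on the climb? At 23% of the stretch of the path in which the bonds change, the electronic energy at B3LYP-D3(BJ)/def2-SVP in the gas phase is 9.5 kcal/mol above the complex of the two partners, with C9-C1 at 2.37 Å (bond order 0.21), N4-C7 at 2.58 Å (0.10).

Where, then, does the transition state lie? The transition state lies at 36% of the stretch of the path in which the bonds change. And how long are C9-C1 and N4-C7 at that place? At 36% of the stretch of the path in which the bonds change, the electronic energy at B3LYP-D3(BJ)/def2-SVP in the gas phase is 11.2 kcal/mol above the complex of the two partners, with C9-C1 at 2.18 Å (bond order 0.38), N4-C7 at 2.47 Å (0.20).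

How high is the climb, and does one level of theory suffice to say so? The calculation gives a barrier of 11.2 kcal/mol at B3LYP-D3(BJ)/def2-SVP in the gas phase, in electronic energy, above the complex of the two partners. Beside it stands a barrier of 12.6 kcal/mol at ωB97M-V/def2-TZVP//B3LYP-D3(BJ)/def2-SVP in the gas phase, in electronic energy, above the complex of the two partners.

By bond order, how much of the change in C9-C1 and N4-C7 is done at that saddle point? The two forming bonds have made 30% of their change in bond order at the transition state, on average: by that measure (under 40% early, over 60% late) it is early; where it lies on the way, in per cent of the stretch, is another measure. And which of the two has come further there? C9-C1 is further along than N4-C7 at the transition state.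

Do the two bonds change together or one after the other? Along the path N4-C7 lags behind C9-C1. At what point is each of them half changed? C9-C1 is half changed at 42% of the stretch of the path in which the bonds change, and N4-C7 is half changed at 64% of that stretch. The path has a single stage.

What do C9-C1 and N4-C7 look like at the last point of the stretch? At 100% of the stretch of the path in which the bonds change, the electronic energy at B3LYP-D3(BJ)/def2-SVP in the gas phase is 19.4 kcal/mol below the complex of the two partners, with C9-C1 at 1.57 Å (bond order 0.94), N4-C7 at 1.65 Å (0.86).

Is that all? The path goes on beyond the point at 100% of that stretch: the energy there is still 2.6 kcal/mol above the minimum at the product end of the path. The step has a reaction energy of -22.0 kcal/mol at B3LYP-D3(BJ)/def2-SVP in the gas phase, in electronic energy, between the minima at the two ends of the path. B3LYP-D3(BJ)/def2-SVP puts this step's reaction energy too high: on the same geometries ωB97M-V/def2-TZVP gives -31.9 kcal/mol.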